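Start with what sits on the reacting atoms in `C[NH:7]/[C:5](N)=[N:1]\[C:9]#N>>C[NH:7][C:9]#N.N[C:5]#[N:1]`: N7 carries a methyl group and one hydrogen, C5 carries an amino group, and C9 carries its triply bonded nitrogen. A carbon-nitrogen bond forms, two carbon-nitrogen bonds break and a carbon-nitrogen double bond becomes a triple bond: this step and the other members of its class, steps that start from one molecule, taken from a public data set and computed anew, share this pattern of bonds. The class takes in which changing bonds share an atom and leaves out all else in a structure; in size the members go up to 9 non-hydrogen atoms.

What molecule are you looking at? It is a guanidine: C5 is bonded to three nitrogens, namely N7, the amino nitrogen and N1. The cyano group stands on N1, and the methyl group on N7 makes this a methylated cyanoguanidine. Which atoms change partners? The cyano carbon C9 leaves N1 and attaches to N7: the N7-C9 bond forms and the N1-C9 bond breaks. In the same step the N7-C5 bond breaks, and C5-N1 rises to a triple bond. What shape do the reacting atoms take at the saddle point? There N7, C5, N1 and C9 form a ring of four atoms. How many molecules come out of the one you started with? Two: methylcyanamide, `C[NH:7][C:9]#N`, in which N7 now bears the cyano group, and cyanamide, `[N:1]#[C:5]N`, in which C5 now bears N1 through the triple bond.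

Both barriers are electronic energies in the gas phase, counted from the minimum at the reactant end of the path, on geometries from B3LYP-D3(BJ)/def2-SVP. This step's barrier reads 90.9 kcal/mol at M06-2X/def2-TZVP and 89.6 kcal/mol at ωB97M-V/def2-TZVP, a move by -1.3 kcal/mol. That move has a median of -1.3 kcal/mol in its class (36 steps computed alike) and runs from -2.0 kcal/mol to -0.4 kcal/mol in eight of ten: this step lies inside that span. For a next step of this class computed alike, add the class's median to its barrier at M06-2X/def2-TZVP and allow 0.9 kcal/mol either way for the barrier at ωB97M-V/def2-TZVP: of the steps counted, eight of ten or more bear that out. On this step itself the barrier at M06-2X/def2-TZVP lies 1.3 kcal/mol from the one at ωB97M-V/def2-TZVP; the median added brings it to 89.6 kcal/mol, 0.0 kcal/mol away: within the allowance. This step is itself among the 36 steps counted.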